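Bonds to make in `COc1ccc([C:7]#[N+:2][O-:5])cc1.CO[C:9]#[CH:6]>>COc1ccc(-[c:7]2[n:2][o:5][cH:6][c:9]2OC)cc1`: C7-C9 and O5-C6. Bonds to break outright: none in the drawing. C7 is the carbon of the nitrile oxide end, triple-bonded to N2, with N2 carrying the formal plus charge and O5 the formal minus charge. C7 also bears the aryl ring, whose methoxy group stands para. On the other partner, C9 carries a methoxy group, C6 carries a hydrogen, and C9-C6 is a triple bond. C7-C9 joins the two carbons that hold the substituents, and O5-C6 joins the oxygen to the hydrogen-bearing alkyne carbon. In the drawn product C7, N2, O5, C6 and C9 make a five-membered ring, so both triple bonds end up inside that ring.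

The step drawn here, read from left to right, is a 1,3-dipolar cycloaddition of a nitrile oxide to an alkyne.

All the structures come from one optimisation: the saddle point and the minima on both sides were found at B3LYP-D3(BJ)/def2-SVP in gas phase, and every other level below is a single point on those geometries. At the saddle point the reacting atoms form a ring of five atoms. Open questions for later me: how high is the barrier at each level? What reaction energy does each level give? How far does each barrier stand from the one at the geometry's own level?

What follows is electronic energy at B3LYP-D3(BJ)/def2-SVP in the gas phase, with each barrier counted from the separated molecules, wherever nothing else is named. For the climb to the saddle point the calculation finds a barrier of 11.7 kcal/mol above the separated molecules, in electronic energy at B3LYP-D3(BJ)/def2-SVP in the gas phase. The single point on the same basis set brings a barrier of 17.5 kcal/mol above the separated molecules, in electronic energy at B3LYP/def2-SVP//B3LYP-D3(BJ)/def2-SVP in the gas phase. A different basis set brings a barrier of 9.8 kcal/mol above the separated molecules, in electronic energy at B3LYP-D3(BJ)/6-31G(d)//B3LYP-D3(BJ)/def2-SVP in the gas phase. That basis set again, with another functional, yields a barrier of 15.2 kcal/mol above the separated molecules, in electronic energy at M06-2X/6-31G(d)//B3LYP-D3(BJ)/def2-SVP in the gas phase. The final single point, with a third functional and a third basis set, yields a barrier of 17.3 kcal/mol above the separated molecules, in electronic energy at ωB97X-D/6-311+G(d,p)//B3LYP-D3(BJ)/def2-SVP in the gas phase.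

Now the two ends of the path, levels in the same order. The step comes out with a -84.0 kcal/mol reaction energy between the separate, relaxed molecules of the two sides, in electronic energy at B3LYP-D3(BJ)/def2-SVP in the gas phase. Next comes a -77.8 kcal/mol reaction energy between the separate, relaxed molecules of the two sides, in electronic energy at B3LYP/def2-SVP//B3LYP-D3(BJ)/def2-SVP in the gas phase. The third entry in my notes is a -87.8 kcal/mol reaction energy between the separate, relaxed molecules of the two sides, in electronic energy at B3LYP-D3(BJ)/6-31G(d)//B3LYP-D3(BJ)/def2-SVP in the gas phase. Then there is a -90.7 kcal/mol reaction energy between the separate, relaxed molecules of the two sides, in electronic energy at M06-2X/6-31G(d)//B3LYP-D3(BJ)/def2-SVP in the gas phase. The final entry is a -83.5 kcal/mol reaction energy between the separate, relaxed molecules of the two sides, in electronic energy at ωB97X-D/6-311+G(d,p)//B3LYP-D3(BJ)/def2-SVP in the gas phase.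

Back to the barriers, for the distance of each from the geometry's own level. Taking the same order once more, set against B3LYP-D3(BJ)/def2-SVP, B3LYP/def2-SVP//B3LYP-D3(BJ)/def2-SVP raises the barrier, counted from the separated molecules, by 5.8 kcal/mol; both barriers are in electronic energy in the gas phase. Next in line, set against B3LYP-D3(BJ)/def2-SVP, B3LYP-D3(BJ)/6-31G(d)//B3LYP-D3(BJ)/def2-SVP lowers the barrier, counted from the separated molecules, by 1.9 kcal/mol; both barriers are in electronic energy in the gas phase. Then, set against B3LYP-D3(BJ)/def2-SVP, M06-2X/6-31G(d)//B3LYP-D3(BJ)/def2-SVP raises the barrier, counted from the separated molecules, by 3.5 kcal/mol; both barriers are in electronic energy in the gas phase. And for the final single point, set against B3LYP-D3(BJ)/def2-SVP, ωB97X-D/6-311+G(d,p)//B3LYP-D3(BJ)/def2-SVP raises the barrier, counted from the separated molecules, by 5.6 kcal/mol; both barriers are in electronic energy in the gas phase.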